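Look at this step as drawn and read off which groups sit on or next to the reacting atoms: `[H]/[O+:1]=[C-:6]\[CH:7](C)[CH2:9]N>>C/[CH:7]=[C:6](\[OH:1])[CH2:9]N`. In this step, as in every member of its class, a carbon-carbon bond forms, a carbon-carbon bond breaks, a carbon-carbon single bond becomes a double bond and a carbon-oxygen double bond becomes a single bond; the members are steps that start from one molecule, all from a public data set and recomputed here. For the class it counts which bonds change and which of them share an atom, nothing else in the molecule; no member has more than 10 non-hydrogen atoms.

What do you find at the reacting atoms of this one molecule? O1 carries a hydrogen and a positive formal charge, and it is double-bonded to C6. C6 carries a negative formal charge and has one further neighbour, C7. What sits on C7? It bears a hydrogen, a methyl group and C9. And C9? It is a methylene carbon with an amino group on it. That makes six non-hydrogen atoms in all.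

Which bonds change? C9-C7 breaks and C9-C6 forms. In the same step, C6-O1 drops to a single bond and C6-C7 rises to a double bond. Where is the ring? At the saddle point, C6, C7 and C9 make up a ring of three atoms, and O1 lies outside it. What is new in the product? It is an enol, with a neutral hydroxyl group and C9 both on C6, while C7 now bears the methyl group and a hydrogen as its substituents on the new double bond.

One level throughout, B3LYP-D3(BJ)/def2-SVP, gas phase, geometries and harmonic frequencies included; in this class one molecule passes through the saddle point; each barrier is taken from the minimum at the reactant end of the path. Vibrations keep half a quantum each even at absolute zero: the zero-point energy; its change on the way to the saddle point goes into the barrier. The electronic barrier of this step, 26.0 kcal/mol, becomes 24.5 kcal/mol with zero-point energy: the correction amounts to -1.5 kcal/mol. Over 46 counted steps of the class: a median correction of -1.1 kcal/mol, -1.9 kcal/mol to -0.7 kcal/mol for four in five; this step's correction lies inside that range. For a further step of the class: its electronic barrier less 1.1 kcal/mol, margin 0.8 kcal/mol: enough in at least four of five counted steps. What the median correction gives here, 24.9 kcal/mol, misses the computed 24.5 kcal/mol by 0.4 kcal/mol: inside the margin.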